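The drawing `C[C:1](=O)[O:2]/[C:5](C)=[CH:6]\[C:9](c1cccc(Cl)c1)=[O:4]>>C[C:1](=O)[O:4]/[C:9](c1cccc(Cl)c1)=[CH:6]\[C:5](C)=[O:2]` places an acetyl group on O2, and C1 is the carbonyl carbon of that group, bearing a methyl group and its carbonyl oxygen besides O2. O2 is joined to C5, which carries a methyl group of its own and is doubly bonded to C6. C6 bears one hydrogen, and its other carbon neighbour is C9. C9 carries a meta-chlorophenyl group and is doubly bonded to O4, a ketone oxygen. The reactant is an enol ester of a diketone, with the enol ester at the methyl end of the chain and the ketone at the aryl end. O2 and O4 are linked through the three carbons C5, C6 and C9, and at the start C1 is bonded to O2 alone of these two oxygens. The acetyl group moves from one oxygen to the other: the new bond O4-C1 forms, and O2-C1 breaks. In the product the enol ester stands at the aryl end and the ketone at the methyl end: C5-O2 rises to a double bond, C6-C5 drops to a single bond, C9-C6 rises to a double bond, and O4-C9 drops to a single bond.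

We have computed 31 reactions of this reaction's class ourselves and counted them into a card (a summary in numbers, counted over reactions of one class); as drawn, each of them is a 1,5-shift of an acyl group between the two oxygens of an enol ester of a 1,3-dicarbonyl compound; without exception they start from an enol ester formed at the acetyl group of a 1,3-diketone or the formyl group of a 3-oxoaldehyde with an aryl or hetaryl group on the ketone carbon or on the shifting acyl carbon; they have 13 to 16 non-hydrogen atoms in all. At ωB97M-V/def2-TZVP//B3LYP-D3(BJ)/def2-SVP in the gas phase, all energies are electronic; a barrier counts from the minimum at the reactant end of the path. Half of the card's barriers lie under 14.0 kcal/mol, half over it; the middle eight tenths reach from 11.5 kcal/mol to 16.0 kcal/mol. With each member left out in turn, the median of the others misses its barrier by 1.4 kcal/mol on the mean and comes within two kcal/mol for 55% of them. Made without this reaction, the estimate is 14.1 kcal/mol. Computed, this reaction's barrier comes to 13.7 kcal/mol. The range of eight in ten of the card's barriers has this one inside it. Estimate and calculation lie 0.4 kcal/mol apart, the estimate too high; on the mean the card errs by 1.4 kcal/mol, so this miss is the smaller. At the saddle point, for O4-C1 eight of ten of the card's reactions have 1.67 Å to 1.75 Å, the card estimates 1.73 Å, and the calculation gives 1.74 Å; for O2-C1 eight of ten of the card's reactions have 1.68 Å to 1.76 Å, the card estimates 1.73 Å, and the calculation gives 1.75 Å.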